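Start with what hangs on the reacting atoms, as drawn: `C[Se@:2]([CH2:8][C:3](c1ccoc1)=[CH2:9])=[O:4]>>C[Se:2][O:4][CH2:9][C:3](c1ccoc1)=[CH2:8]`.

The step drawn here, read from left to right, is a [2,3]-sigmatropic rearrangement of an allylic sulfoxide or selenoxide (the Mislow-Evans type).

On the left, Se2 carries three groups: a methyl group, the oxygen O4 through a double bond, and the methylene carbon C8. C8 is joined to C3, and C3 carries two further groups: a furan ring, linked through a ring carbon that does not touch the ring oxygen, and the terminal methylene C9, held by a double bond. Selenium is drawn as a stereocentre on this side, and the drawing puts no formal charge on Se2 or O4. On the right, the methyl group sits on Se2, Se2 is singly bonded to O4, O4 is bonded to the methylene carbon C9, and C9 is joined to C3, which now ends in the terminal methylene C8. Selenium has two neighbours on this side and is no stereocentre. The new bond is C9-O4, between the oxygen and the terminal carbon of the alkene. The bond that is gone is C8-Se2. C3-C8 rises to a double bond, C9-C3 drops to a single bond, and Se2-O4 drops to a single bond.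

By reaction energy is meant the difference between the reactant and the product, each at its lowest located minimum; the two levels differ in how the energy is computed, not in the structures: the geometries are those of B3LYP-D3(BJ)/def2-SVP; electronic energies in the gas phase are used throughout.

This step's reaction energy reads -19.1 kcal/mol at B3LYP-D3(BJ)/def2-SVP and -11.6 kcal/mol at B3LYP-D3(BJ)/def2-TZVP: a shift of +7.5 kcal/mol.

In this class, with 139 steps counted, the same change of level shifts the reaction energy by +11.6 kcal/mol in the median, by +6.5 kcal/mol to +13.0 kcal/mol in eight of ten; among those counted, this step lies inside that span.

For a further step in this class, its reaction energy at B3LYP-D3(BJ)/def2-SVP plus 11.6 kcal/mol stands for the one at B3LYP-D3(BJ)/def2-TZVP, give or take 5.1 kcal/mol, as far as that span reaches from the median; it is the shift's spread that the margin measures: how near either level comes to the true value is another matter.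

For this step the rule yields -19.1 kcal/mol plus 11.6 kcal/mol, that is -7.5 kcal/mol; the calculation at B3LYP-D3(BJ)/def2-TZVP has -11.6 kcal/mol, 4.1 kcal/mol away, inside the margin.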